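`O=C1CC[N+:2](=[CH2:3])[N-:6]1.C[Se][CH:4]=[CH2:1]>>C[Se][C@H:4]1[N:6]2C(=O)CC[N:2]2[CH2:3][CH2:1]1`

`O=C1CC[N+:2](=[CH2:3])[N-:6]1.C1CC1[CH:4]=[CH2:1]>>O=C1CC[N:2]2[CH2:3][CH2:1][C@H:4](C3CC3)[N:6]12`

The pair shown is made of two reactions of a single class: each time, from left to right as drawn, a 1,3-dipolar cycloaddition of an azomethine imine to an alkene.

The single change between the two structures is the group on C4: methylseleno in the methylseleno member, bound through selenium, and cyclopropyl in the cyclopropyl member, bound through a ring carbon. In both members the left-hand side holds two molecules. The first is an azomethine imine built on a five-membered ring with a carbonyl group. Its exocyclic methylene carbon C3 is double-bonded to N2, which bears a positive formal charge, and the neighbouring ring nitrogen N6 bears a negative one. The second is a monosubstituted alkene, whose double bond joins the methylene end C1 to C4. The right-hand side holds one neutral molecule, with two five-membered rings fused at a shared nitrogen-nitrogen bond. Two bonds are new there, C3-C1 and N6-C4. C3-N2 drops to a single bond, C1-C4 drops to a single bond, and the two formal charges are gone. The changed group sits directly on C4, an atom whose bonds change, on both sides: on the left at the substituted end of the alkene, on the right on the ring carbon bonded to N6 and C1.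

Right-hand side less left-hand side, taken between the separate, relaxed molecules of the two sides: that is either member's reaction energy; lower means more negative or less positive, and a lower member is named only where the two differ by more than 1.0 kcal/mol; the four reaction energies are electronic energies, computed for the gas phase; the four numbers rest on the structures optimised at B3LYP-D3(BJ)/def2-SVP. For the reaction energy at M06-2X/def2-TZVP the calculation returns -42.5 kcal/mol for the methylseleno member and -44.2 kcal/mol for the cyclopropyl member: the cyclopropyl member is lower in reaction energy by 1.7 kcal/mol. At ωB97M-V/def2-TZVP the methylseleno member shows a reaction energy of -46.0 kcal/mol, the cyclopropyl member one of -47.5 kcal/mol; the two differ by 1.5 kcal/mol, with the cyclopropyl member the lower. The cyclopropyl member's reaction energy less the methylseleno member's equals the energy of an exchange on paper, in which the cyclopropyl member's reaction runs forwards and the methylseleno member's backwards. As the level changes, the methylseleno member's reaction energy shifts by -3.5 kcal/mol, the cyclopropyl member's by -3.3 kcal/mol: the difference goes from -1.7 kcal/mol to -1.5 kcal/mol, a change of 0.2 kcal/mol. The count for this class covers 288 pairs built from 303 reactions: signs aside, the median is 2.9 kcal/mol for a reaction energy's shift and 0.2 kcal/mol for a difference's change, and 0.5 kcal/mol bounds the change in eight pairs out of ten; a lower member can be named at M06-2X/def2-TZVP in 196 pairs: at ωB97M-V/def2-TZVP the same member is lower in 187, the other in none, and the call is too close in 9; this pair is one of the pairs counted for the class. On a further pair from this class, the difference at M06-2X/def2-TZVP is kept as the estimate at ωB97M-V/def2-TZVP, with 0.5 kcal/mol either way covering eight cases out of ten; the ranking is kept in 187 of 196 ranked pairs; for a single reaction energy the median shift is 2.9 kcal/mol: at least twice a difference's 0.2 kcal/mol; the 0.5 kcal/mol reflects how the differences scatter, not how accurate either level is. The rule, applied to this pair, misses by 0.2 kcal/mol, within the 0.5 kcal/mol allowed; at M06-2X/def2-TZVP as at ωB97M-V/def2-TZVP, the lower reaction energy belongs to the cyclopropyl member.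

How often such an estimate holds was counted on some computed cases of the class; for further cases it may hold less often.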